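`CCC(=O)[C:5](=[CH2:2])[CH2:4][N+:8](C)(C)[O-:7]>>CCC(=O)[C:5]([CH2:2][O:7][N:8](C)C)=[CH2:4]`

`CC(=O)O[C:5](=[CH2:2])[CH2:4][N+:8](C)(C)[O-:7]>>CC(=O)O[C:5]([CH2:2][O:7][N:8](C)C)=[CH2:4]`

Read from left to right, both reactions drawn here are of one class: each is a [2,3]-Meisenheimer rearrangement of an allylic amine oxide.

What stays the same in both reactions is the reacting core. Each starting molecule has a nitrogen, N8, that carries two methyl groups and a formal positive charge. It also carries an oxygen, O7, with a formal negative charge. N8 is tied through the methylene carbon C4 to C5, and C5 carries a terminal methylene, C2. The reacting atoms run in a chain: O7, N8, C4, C5, C2. In both the propanoyl member and the acetoxy member, C2-O7 forms and C4-N8 breaks. C2-C5 drops to a single bond and C5-C4 rises to a double bond. The one group that changes sits on C5, which keeps its three neighbours and stands next to both C2 and C4. In the propanoyl member, C5 is bonded to the carbonyl carbon of a propanoyl group, which makes a ketone. In the acetoxy member, C5 is bonded to the single-bonded oxygen of an acetoxy group, which makes an enol ester. Each product is an uncharged allyl ether of dimethylhydroxylamine with a terminal methylene at C4; the ketone and the enol ester stay in place.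

Both media use one set of geometries, optimised in the gas phase; both members' barriers are counted from the reactant at its lowest located minimum; electronic energy and the level B3LYP-D3(BJ)/def2-SVP apply to every barrier here; gaps of 1.0 kcal/mol or less are left uncalled.

In the gas phase the calculation gives 10.0 kcal/mol for the propanoyl member and 15.7 kcal/mol for the acetoxy member; the propanoyl member's is the lower by 5.7 kcal/mol.

In a conductor-like polarizable continuum model of acetonitrile one finds a barrier of 14.2 kcal/mol for the propanoyl member and of 20.5 kcal/mol for the acetoxy member: the two lie 6.3 kcal/mol apart, and the propanoyl member has the lower barrier.

Going from the gas phase to the conductor-like model of acetonitrile, the barrier of the propanoyl member moves by +4.2 kcal/mol, that of the acetoxy member by +4.8 kcal/mol; the gap between the two, counted as the acetoxy member's barrier less the propanoyl member's, changes from +5.7 kcal/mol to +6.3 kcal/mol, by 0.6 kcal/mol.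

Across 196 counted pairs of 103 reactions in this class, the sizes of the moves have these medians: 4.2 kcal/mol for a barrier, 0.8 kcal/mol for a gap; for eight of ten gaps the move is 1.4 kcal/mol or less; where the gap is called in the gas phase, in 110 pairs, the order holds in the conductor-like model of acetonitrile in 99, turns in none and is too close to call in 11; the class's count takes in this pair too.

If a further pair of this class is in question, the gap in the conductor-like model of acetonitrile is usually found within 1.4 kcal/mol of the gap in the gas phase; against a gap's 0.8 kcal/mol, a barrier's own median move is 4.2 kcal/mol: twice as much or more; these numbers leave aside how near the continuum model comes to the truth.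

The gap of this pair moves by 0.6 kcal/mol, which lies within the 1.4 kcal/mol that covers eight cases of ten; the pair's order holds: the propanoyl member has the lower barrier in the gas phase and in the conductor-like model of acetonitrile.

How often such an estimate holds was counted on some computed cases of the class; for further cases it may hold less often.

On the same geometries the more reliable ωB97M-V/def2-TZVP gives gas-phase barriers of 17.3 kcal/mol for the propanoyl member and 27.2 kcal/mol for the acetoxy member.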